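`C[C@@H:1]1[C:5](=O)[CH:4]=[C:7]1c1cccnc1>>C/[CH:1]=[C:7](\c1cccnc1)[CH:4]=[C:5]=O`

`C[Si](C)(C)O[C:7]1=[CH:4][C:5](=O)[C@H:1]1C>>C[Si](C)(C)O/[C:7](=[CH:1]\C)[CH:4]=[C:5]=O`

Read from left to right, both reactions drawn here are of one class: each is an electrocyclic ring opening of a cyclobutenone to a vinylketene.

The two reactants differ at one position: the 3-pyridyl member carries a pyridine ring on C7, joined through a ring carbon, and the trimethylsiloxy member carries an oxygen there, which bears a silicon atom with three methyl groups. The rest of the drawing is common to both. Each reactant is a cyclobutenone, a ring of four carbon atoms with one ketone carbonyl and one ring double bond. Around the ring, C1 carries a methyl group and a hydrogen, C5 is the carbonyl carbon, C4 carries a hydrogen and is doubly bonded to C7, and C7 closes the ring back to C1. In both reactions the ring bond C5-C1 breaks and no new bond forms, which opens the ring into a chain. C4-C7 drops to a single bond, C7-C1 rises to a double bond, and C5-C4 rises to a double bond. The changed group stands on C7, an atom bonded to C1, which is one end of the breaking bond. Each product is a vinylketene: C5 is doubly bonded to C4 and to oxygen, and C7, still bearing its group, is doubly bonded to C1, which keeps its methyl group.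

No structure is optimised anew for either level: the geometries are those of B3LYP-D3(BJ)/def2-SVP; the barriers are given in electronic energy, in the gas phase; at 1.0 kcal/mol or less a gap counts as too close to call; either member's barrier starts from the reactant at its lowest located minimum.

The 3-pyridyl member comes to a barrier of 25.6 kcal/mol at B3LYP/def2-SVP, the trimethylsiloxy member to one of 24.2 kcal/mol; the gap is 1.4 kcal/mol, and the lower barrier is the trimethylsiloxy member's.

At B3LYP-D3(BJ)/def2-SVP, the 3-pyridyl member has a barrier of 25.0 kcal/mol and the trimethylsiloxy member one of 23.4 kcal/mol; the gap is 1.6 kcal/mol, and the lower barrier is the trimethylsiloxy member's.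

Going from B3LYP/def2-SVP to B3LYP-D3(BJ)/def2-SVP, the barrier of the 3-pyridyl member moves by -0.6 kcal/mol, that of the trimethylsiloxy member by -0.8 kcal/mol; with its sign, as the trimethylsiloxy member's barrier less the 3-pyridyl member's, the gap reads -1.4 kcal/mol and then -1.6 kcal/mol: a move of 0.2 kcal/mol.

With 350 pairs of 307 reactions of this class counted, by size, the median move is 0.6 kcal/mol for a barrier and 0.3 kcal/mol for a gap, and eight gaps of ten move by 0.7 kcal/mol or less; the order that is called at B3LYP/def2-SVP, in 221 pairs, stands at B3LYP-D3(BJ)/def2-SVP in 211, is turned round in none and is too close to call in 10; the count takes in this pair too.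

Where a further pair of the class comes in, what the gap is at B3LYP/def2-SVP serves as the estimate at B3LYP-D3(BJ)/def2-SVP, and eight of ten stay within 0.7 kcal/mol of that; against a gap's 0.3 kcal/mol, a barrier's own median move is 0.6 kcal/mol: twice as much or more; these numbers are on the change of level alone, not on how true either level is.

The gap of this pair moves by 0.2 kcal/mol, which lies within the 0.7 kcal/mol that covers eight cases of ten; and the order stands: the lower barrier is the trimethylsiloxy member's at B3LYP/def2-SVP and at B3LYP-D3(BJ)/def2-SVP.

How often such an estimate holds was counted on some computed cases of the class; for further cases it may hold less often.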